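Start at the reactant end of the path, where every bond still stands as drawn on the left. One partner is the pyridine `CC(=O)c1cc[n:2]cc1`, with an acetyl group on the ring carbon across from the ring nitrogen, N2. The other is the peracid `FC(F)(F)[C:1](=[O:8])[O:6][OH:9]`, which carries a trifluoromethyl group on C1. The step goes in the notebook like this: `CC(=O)c1cc[n:2]cc1.FC(F)(F)[C:1](=[O:8])[O:6][OH:9]>>CC(=O)c1cc[n+:2]([O-:9])cc1.FC(F)(F)[C:1]([OH:8])=[O:6]`.

The step drawn here, read from left to right, is an oxidation of a pyridine at nitrogen to its N-oxide by a peracid.

Now go through the peracid atom by atom. C1 holds the carbonyl oxygen O8 and the single-bonded O6. O6 is tied to O9, and O9 carries the hydrogen H9. On the right of the arrow, O9 is bonded to N2 and the former H9 is bonded to O8. Two bonds form, N2-O9 and H9-O8, and two break, O9-H9 and O9-O6. On the acid side the drawing swaps the roles of the two oxygens: O6-C1 rises to a double bond and C1-O8 drops to a single bond. N2 ends up with a formal positive charge and O9 with a formal negative one. Two matters stay open for anyone planning around this step: where the top of the climb lies, and the order in which these bonds change.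

Unless something else is named, an energy here is an electronic energy at B3LYP-D3(BJ)/def2-SVP in the gas phase and a barrier is counted from the complex of the two partners. The bond orders are of Wiberg's kind, in the IAO basis.

Where does the transition state lie? The transition state is reached at 32% of the stretch of the path in which the bonds change. What do N2-O9, O9-O6, O9-H9 and H9-O8 look like at that spot? 32% of the way along the stretch of the path in which the bonds change, the electronic energy at B3LYP-D3(BJ)/def2-SVP in the gas phase lies 21.7 kcal/mol above the complex of the two partners; N2-O9 measures 1.86 Å (bond order 0.45), H9-O8 measures 1.71 Å (0.12), O9-H9 measures 1.00 Å (0.73), O9-O6 measures 1.84 Å (0.48). The calculation puts the climb to this point at a 21.7 kcal/mol barrier at B3LYP-D3(BJ)/def2-SVP in the gas phase, in electronic energy, above the complex of the two partners. Its second figure for the same climb is a 27.1 kcal/mol barrier at ωB97M-V/def2-TZVP//B3LYP-D3(BJ)/def2-SVP in the gas phase, in electronic energy, above the complex of the two partners. How far has the bond work got at that spot? The four forming and breaking bonds have made 23% of their change in bond order at the transition state, on average: by that measure (under 40% early, over 60% late) it is early; where it lies on the way, in per cent of the stretch, is another measure.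

The path has a single stage. Do these bonds change together or one after the other? Along the path N2-O9 lags behind O9-O6, and along the path N2-O9 changes before H9-O8. For the oxygen transfer, O9-O6 and N2-O9 are the pair to watch: O9-O6 has made half of its change by 32% of the stretch of the path in which the bonds change, and N2-O9 has made half of its change by 50% of that stretch. How do O9-H9 and H9-O8 relate to each other? Along the path H9-O8 and O9-H9 change together. In figures, H9-O8 has made half of its change by 87% of the stretch of the path in which the bonds change, and O9-H9 has made half of its change by 92% of that stretch.

Now go on along the stretch and check H9, which is bonded to O9 on the left of the arrow and to O8 on the right. 98% of the way along the stretch of the path in which the bonds change, the electronic energy at B3LYP-D3(BJ)/def2-SVP in the gas phase lies 8.4 kcal/mol below the complex of the two partners; N2-O9 measures 1.33 Å (bond order 1.14), H9-O8 measures 1.18 Å (0.56), O9-H9 measures 1.42 Å (0.28), O9-O6 measures 2.37 Å (0.02). The point at 98% of that stretch is not the path's end: its energy stands 27.0 kcal/mol above the minimum at the product end of the path. The calculation puts the whole step at a -35.4 kcal/mol reaction energy at B3LYP-D3(BJ)/def2-SVP in the gas phase, in electronic energy, between the minima at the two ends of the path.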